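Notes for later, the tetrazole step. To the forecaster, the first impression of the structures was one of cost.

The step as drawn: `COC(=O)c1ccc(-[c:5]2[n:8][n:2][n:7](C)[n:4]2)o1>>COC(=O)c1ccc([C:5]#[N+:4][N-:7]C)o1.[N:8]#[N:2]`. The step drawn here, read from left to right, is a loss of dinitrogen from a 2,5-disubstituted tetrazole to a nitrile imine.

Read the drawing slowly. The reactant has a five-membered ring of one carbon and four nitrogens. Going round it, C5 is bonded to N8, N8 to N2, N2 to N7, N7 to N4, and N4 back to C5. N7 carries the methyl group. C5 carries a furan ring, and that furan ring carries the methyl ester group. Two ring bonds break, C5-N8 and N7-N2. N8 and N2 leave as dinitrogen. C5, N4 and N7 form the other product, which keeps the furan ring and the methyl group. That product is drawn with a triple bond between C5 and N4, a formal plus charge on N4 and a formal minus charge on N7.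

The forecaster reasoned that this should be expensive because two bonds of an aromatic ring would have to break. It reasoned that the gain would be limited to the triple bond of dinitrogen and a high-energy dipole. The furan ring and its ester should stabilise the dipole by conjugation and should bring the barrier down somewhat compared with an alkyl group. The forecaster judged that the cost of opening the ring would outweigh that help. The forecaster expected the whole step to be clearly endothermic because the dipole would be a reactive, high-energy species. It reasoned that the transition state should then lie toward the products with both breaking bonds considerably stretched. The forecaster expected C5-N8 to be the longer of the two at the transition state. N7-N2 should stay somewhat shorter. The forecaster concluded that the transition state would be late.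

Now the calculation, one question at a time. What follows is electronic energy at ωB97M-V/def2-TZVP on geometries from B3LYP-D3(BJ)/def2-SVP in the gas phase wherever nothing else is named, with each barrier counted from the reactant at its lowest located minimum. The transition state of this step has a single imaginary frequency of 427i cm-1. Along the path the bonds change in one stage.

How high is the climb? With the saddle point and the minima on both sides kept as optimised at B3LYP-D3(BJ)/def2-SVP, the barrier in electronic energy above the reactant at its lowest located minimum in the gas phase comes to 43.9 kcal/mol at B3LYP-D3(BJ)/def2-SVP, 50.9 kcal/mol at M06-2X/6-311+G(d,p), 51.3 kcal/mol at M06-2X/def2-TZVP, 55.6 kcal/mol at ωB97X-D/def2-SVP and 52.2 kcal/mol at ωB97M-V/def2-TZVP. The blind forecast of 42.0 kcal/mol for the barrier in electronic energy above the reactant at its lowest located minimum at ωB97M-V/def2-TZVP//B3LYP-D3(BJ)/def2-SVP in the gas phase was 10.2 kcal/mol too low.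

Comparing the two sides of the step gives a 25.7 kcal/mol reaction energy in electronic energy between the separate, relaxed molecules of the two sides at ωB97M-V/def2-TZVP//B3LYP-D3(BJ)/def2-SVP in the gas phase.

Continuum media next. Going from the gas phase to the SMD (solvation model based on density) continuum model of toluene at B3LYP-D3(BJ)/def2-SVP, in electronic energy, raises the barrier, counted from the reactant at its lowest located minimum, by 2.9 kcal/mol. Going from the gas phase to the SMD (solvation model based on density) continuum model of acetonitrile at B3LYP-D3(BJ)/def2-SVP, in electronic energy, raises the barrier, counted from the reactant at its lowest located minimum, by 4.9 kcal/mol.

Now the geometry of the two breaking bonds. The calculation starts with C5-N8 at 1.36 Å at the reactant end of the path and arrives at C5-N8 at 1.81 Å at the transition state. The forecast of 2.05 Å for C5-N8 was 0.24 Å too long.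

For the other breaking bond, the optimised structures have N7-N2 at 1.33 Å at the reactant end of the path and N7-N2 at 2.14 Å at the transition state. The forecast of 1.85 Å for N7-N2 was 0.29 Å too short.

Bond orders and charges come next. Charges are IAO charges and bond orders are Wiberg bond orders in the IAO basis, at B3LYP-D3(BJ)/def2-SVP. The bond order of C5-N8 at the transition state, 0.52, is larger than that of N7-N2, 0.34. Elsewhere in the ring, the transition state has C5-N4 with a bond order of 1.81 at the transition state, N2-N8 with a bond order of 2.51 and N4-N7 with a bond order of 1.45.

Charges are worth reading in pairs, reactant beside transition state. For N7 the pair is 0.15 e on N7 at the reactant end of the path and -0.15 e on N7 at the transition state. For N8 it is -0.21 e on N8 at the reactant end of the path and -0.06 e on N8 at the transition state. For C5 the pair is 0.16 e on C5 at the reactant end of the path and 0.08 e on C5 at the transition state.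

How far have the two breaking bonds come? C5-N8 stands at 61% of its change in bond order, and N7-N2 stands at 74% of its change in bond order. On average the two breaking bonds stand at 68% of their change in bond order. The transition state also has a synchronicity of 0.90 at the transition state. Of the stretching of the two breaking bonds in the imaginary mode, C5-N8 makes up 79%.

As for the look of the transition state, the blind forecast that the transition state would be late holds: the transition state is late.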